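Start with what you can read off the drawing. In `C[C:2]#[N+:8][CH2-:1]` the carbon C2 carries a methyl group and is bound to N8, which bears a formal plus charge. The other end, C1, is a bare methylene with a formal minus charge, also bound to N8. In `CC(C)[C:9]#[CH:7]` the alkyne carbon C9 carries an isopropyl group, and C7 carries a hydrogen.

What can these two molecules do? Either way two new carbon-carbon bonds form, and the product holds a five-membered ring with one nitrogen in it. The fork lies in which carbon meets which. One route is the substituted carbon at substituted carbon path: `C[C:2]#[N+:8][CH2-:1].CC(C)[C:9]#[CH:7]>>CC(C)[C:9]1=[CH:7][CH2:1][N:8]=[C:2]1C`. Here C2-C9 forms and C1-C7 forms, which gives `CC1=NCC=C1C(C)C`. The other route is the substituted carbon at unsubstituted carbon path: `C[C:2]#[N+:8][CH2-:1].CC(C)[C:9]#[CH:7]>>CC(C)[C:9]1=[CH:7][C:2](C)=[N:8][CH2:1]1`. Here C2-C7 forms and C1-C9 forms, which gives `C[C:2]1=[N:8][CH2:1][C:9](C(C)C)=[CH:7]1`. In the product of the substituted carbon at substituted carbon path, the methyl and isopropyl groups stand on neighbouring ring carbons. In the other product, C7 lies between the carbons that bear them.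

What would you predict from the structures alone? Before any calculation, a forecaster looked at this fork. The forecaster reasoned that C1 would be the nucleophilic end of the dipole, probably mistakenly, since in a nitrile ylide that end is usually the nitrile carbon, here C2. It reasoned that the isopropyl group would push electron density toward C9. The forecaster expected the larger empty-orbital coefficient of the alkyne on C7, probably also mistakenly, since an alkyl group usually tips that orbital slightly toward the substituted carbon, here C9. The forecaster's premises would make C1 with C7 and C2 with C9 the electronically matched pairing. The neighbouring methyl and isopropyl groups should argue for the other path. The forecaster judged that this penalty would be small. It thought that the orbital matching would be worth a bit more. The forecaster expected that the substituted carbon at substituted carbon path would have the lower barrier. It expected that the two preferences would partly cancel and leave a modest gap.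

Unless the sentence names something else, read every energy as electronic energy at ωB97M-V/def2-TZVP on geometries from B3LYP-D3(BJ)/def2-SVP in the gas phase and every barrier as measured from the separated molecules. The blind forecast that the substituted carbon at substituted carbon path would have the lower barrier holds: the barrier in electronic energy above the separated molecules at ωB97M-V/def2-TZVP//B3LYP-D3(BJ)/def2-SVP in the gas phase on the substituted carbon at unsubstituted carbon path, 9.5 kcal/mol, is higher than that on the substituted carbon at substituted carbon path, 8.4 kcal/mol. As for the size of the gap, the blind forecast of 2.0 kcal/mol for the gap by which the substituted carbon at substituted carbon path would lie below the other, both barriers taken in electronic energy above the separated molecules at ωB97M-V/def2-TZVP//B3LYP-D3(BJ)/def2-SVP in the gas phase, came out 0.9 kcal/mol too large, which counts as a hit.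

Stated for the two paths alone, the substituted carbon at substituted carbon path is favoured over the substituted carbon at unsubstituted carbon path, of the paths computed, and the barrier in electronic energy above the separated molecules at ωB97M-V/def2-TZVP//B3LYP-D3(BJ)/def2-SVP in the gas phase of the substituted carbon at unsubstituted carbon path lies 1.1 kcal/mol above that of the substituted carbon at substituted carbon path.

What sets the two saddle points apart? Begin with the new bonds on each path. For the path that unites the two substituted carbons, C2-C9 at the transition state of the substituted carbon at substituted carbon path, 2.46 Å, and C1-C7, 2.49 Å, are about the same. Now turn to the other path, where C2-C7 at the transition state of the substituted carbon at unsubstituted carbon path, 2.45 Å, is shorter than C1-C9, 2.53 Å.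

Bond orders are Wiberg bond orders in the IAO basis, at B3LYP-D3(BJ)/def2-SVP. How far have the forming bonds come at each saddle point? C1-C7 and C2-C9 are about equally far along at the transition state of the substituted carbon at substituted carbon path, and C1-C9 and C2-C7 are about equally far along at the transition state of the substituted carbon at unsubstituted carbon path. The transition state is early in both paths, and the two paths are about the same in the mean share of their change in bond order that the two forming bonds have made and the synchronicity, all at the transition state.

Where else can you look? The products come next. The reaction energy in electronic energy between the separate, relaxed molecules of the two sides at ωB97M-V/def2-TZVP//B3LYP-D3(BJ)/def2-SVP in the gas phase on the substituted carbon at substituted carbon path, -96.1 kcal/mol, and that on the substituted carbon at unsubstituted carbon path, -96.6 kcal/mol, are about the same.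

One last comparison remains. The barrier in electronic energy above the separated molecules at B3LYP-D3(BJ)/def2-SVP in the gas phase on the substituted carbon at substituted carbon path, 6.1 kcal/mol, and that on the substituted carbon at unsubstituted carbon path, 6.9 kcal/mol, are about the same.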